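`C[CH2:1][C@H:9](C#N)[O:4][C:8](C)=[O:6]`

What changes in this elimination when the methyl group on C1 is swapped for a methoxy group?

Let us begin with what both reactions share. Each reactant has a carbon, C9, that carries a cyano group and the ester oxygen O4. The ester's carbonyl carbon is C8, with its carbonyl oxygen O6. C9 is bonded to C1, and C1 carries the hydrogen H1. Here is the methyl member as drawn, with labels on the reacting atoms: `C[CH2:1][C@H:9](C#N)[O:4][C:8](C)=[O:6]>>C/[CH:1]=[CH:9]/C#N.C[C:8](=[O:4])[OH:6]`. And here is the methoxy member: `CO[CH2:1][C@H:9](C#N)[O:4][C:8](C)=[O:6]>>CO/[CH:1]=[CH:9]/C#N.C[C:8](=[O:4])[OH:6]`.

Read across either arrow and the drawn changes are alike. H1-C1 breaks, C9-O4 breaks, and H1-O6 forms. C1-C9 rises to a double bond, O4-C8 rises to a double bond, and C8-O6 drops to a single bond. The products are an alkene carrying the cyano group and a molecule of acid with the former H1 on O6. Walk round the atoms involved: C1, H1, O6, C8, O4, C9, and back to C1. At the transition state the reacting atoms form a ring of six atoms.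

Now the one thing that differs. The group on C1 is methyl in one member and methoxy in the other. That places the group directly on a reacting atom, one that loses its bond to H1. Three questions are open. How high is the barrier in each member? What does each transition state look like around C1? And where does each step end?

For the energies, here the level is ωB97M-V/def2-TZVP//B3LYP-D3(BJ)/def2-SVP in the gas phase, energies are told in electronic energy and a barrier is measured from the reactant at its lowest located minimum, save where something else is named. On the barrier itself, going from the methyl member to the methoxy member raises the barrier in electronic energy above the reactant at its lowest located minimum at ωB97M-V/def2-TZVP//B3LYP-D3(BJ)/def2-SVP in the gas phase by 1.3 kcal/mol, from 54.1 kcal/mol to 55.4 kcal/mol.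

Now the transition states, member beside member. The group stands on C1, and the bond to ask about is H1-C1. How long is it in each member? Then H1-O6, where that hydrogen is going, and then C9-O4, on the neighbouring carbon. How much of its change in bond order has each bond made, and how evenly do the three move?

For that part, bond orders are Wiberg bond orders in the IAO basis, at B3LYP-D3(BJ)/def2-SVP. Side by side, the two members are about the same in the H1-O6 distance, the H1-C1 distance, the C9-O4 distance, the mean share of their change in bond order that the three forming and breaking bonds have made and the synchronicity, all at the transition state. As for its place on the path, the transition state is central in both members.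

Then the other end of the path, with the two products of each member apart. The varied group stays on C1, now a carbon of the double bond. The reaction energy in electronic energy between the separate, relaxed molecules of the two sides at ωB97M-V/def2-TZVP//B3LYP-D3(BJ)/def2-SVP in the gas phase for the methoxy member, 5.2 kcal/mol, is lower than that for the methyl member, 11.5 kcal/mol.

Last, the level that supplied the geometries has its own pair of barriers, for you to set beside the pair above: the barrier in electronic energy above the reactant at its lowest located minimum at B3LYP-D3(BJ)/def2-SVP in the gas phase for the methoxy member, 49.2 kcal/mol, is higher than that for the methyl member, 47.8 kcal/mol.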